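The reactant `CC(=O)OCC1=CC=C[C@@H]1[SiH3]` has a five-membered carbon ring with two double bonds drawn. With labels it is `CC(=O)OC[C:5]1=[CH:7][CH:2]=[CH:3][C@@H:4]1[SiH3:1]`. The silyl group sits on C4, which also carries a hydrogen. C4 has two ring neighbours: C3, which carries just a hydrogen, and C5, which carries the acetoxymethyl arm. The drawn double bonds are C5-C7 and C2-C3. Silicon can go to either neighbour of C4, and both paths start from this one reactant.

Path 1 is `CC(=O)OC[C:5]1=[CH:7][CH:2]=[CH:3][C@@H:4]1[SiH3:1]>>CC(=O)OC[C:5]1=[CH:4][C@@H:3]([SiH3:1])[CH:2]=[CH:7]1`. Here Si1-C3 forms and Si1-C4 breaks. C4-C5 and C2-C7 rise to double bonds, while C3-C2 and C7-C5 drop to single bonds. The product `CC(=O)OC[C:5]1=[CH:4][C@@H:3]([SiH3:1])[CH:2]=[CH:7]1` has silicon on C3, next to a hydrogen on that same carbon.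

Path 2 is `CC(=O)OC[C:5]1=[CH:7][CH:2]=[CH:3][C@@H:4]1[SiH3:1]>>CC(=O)OC[C@@:5]1([SiH3:1])[CH:7]=[CH:2][CH:3]=[CH:4]1`. Here Si1-C5 forms and Si1-C4 breaks. C4-C3 and C7-C2 rise to double bonds, while C5-C7 and C2-C3 drop to single bonds. The product `CC(=O)OC[C:5]1([SiH3:1])[CH:7]=[CH:2][CH:3]=[CH:4]1` carries silicon and the arm together on C5, a carbon with no hydrogen.

The forecaster reasoned that the carbon receiving silicon would decide the matter. It thought that silicon would meet just a hydrogen at C3 and would reach the bridged arrangement with ease. The forecaster argued that silicon arriving at C5 would have to press against the arm. It also reasoned that the ester oxygen would pull electron density out of C5 and would slightly weaken the ability of C5 to accept silicon. Both effects should point the same way. The forecaster expected that path 1 would have the lower barrier and that path 2 would stand above it by a definite margin.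

What follows is electronic energy at ωB97M-V/def2-TZVP on geometries from B3LYP-D3(BJ)/def2-SVP in the gas phase wherever nothing else is named, with each barrier counted from the reactant at its lowest located minimum. The blind forecast that path 1 would have the lower barrier holds: the barrier in electronic energy above the reactant at its lowest located minimum at ωB97M-V/def2-TZVP//B3LYP-D3(BJ)/def2-SVP in the gas phase on path 1, 12.1 kcal/mol, is lower than that on path 2, 14.1 kcal/mol. On the size of the gap, the blind forecast of 2.5 kcal/mol for the gap by which path 1 would lie below the other, both barriers taken in electronic energy above the reactant at its lowest located minimum at ωB97M-V/def2-TZVP//B3LYP-D3(BJ)/def2-SVP in the gas phase, came out 0.5 kcal/mol too large, which counts as a hit.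

In the calculation, path 1 is favoured over path 2, of the paths computed, and the barrier in electronic energy above the reactant at its lowest located minimum at ωB97M-V/def2-TZVP//B3LYP-D3(BJ)/def2-SVP in the gas phase of path 1 lies 2.0 kcal/mol below that of path 2.

Now the geometry at each saddle point, with silicon between its old carbon and its new one. Take path 1: Si1-C3 at the transition state of path 1, 2.15 Å, and Si1-C4, 2.16 Å, are about the same. On path 2, Si1-C4 at the transition state of path 2, 2.20 Å, is longer than Si1-C5, 2.15 Å. Set side by side, Si1-C4 at the transition state of path 2, 2.20 Å, is longer than that bond at the transition state of path 1, 2.16 Å.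

For the electronic side, charges are IAO charges and bond orders are Wiberg bond orders in the IAO basis, at B3LYP-D3(BJ)/def2-SVP. The transition state is central in both paths. The two paths are about the same in the charge on Si1 and the charge on C4, all at the transition state. The carbon where silicon arrives is a different atom on each path: path 1 has C3 with a charge of -0.24 e at the transition state of path 1, and path 2 has C5 with a charge of -0.13 e at the transition state of path 2.

Turning from the saddle points to the products, the reaction energy in electronic energy between the separate, relaxed molecules of the two sides at ωB97M-V/def2-TZVP//B3LYP-D3(BJ)/def2-SVP in the gas phase on path 1, 0.4 kcal/mol, is lower than that on path 2, 2.5 kcal/mol.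

A second pair of barriers for these notes: the barrier in electronic energy above the reactant at its lowest located minimum at B3LYP-D3(BJ)/def2-SVP in the gas phase on path 1, 14.1 kcal/mol, is lower than that on path 2, 16.6 kcal/mol.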